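`Fc1ccccc1[C:5]#[N+:9][S-:3].C[C:4]#[C:1]CO>>C[c:4]1[s:3][n:9][c:5](-c2ccccc2F)[c:1]1CO`

`Fc1ccccc1[C:5]#[N+:9][S-:3].CO[C:1]#[C:4]C>>CO[c:1]1[c:5](-c2ccccc2F)[n:9][s:3][c:4]1C`

As drawn, from left to right, either reaction is a 1,3-dipolar cycloaddition of a nitrile sulfide to an alkyne.

Both members share one nitrile sulfide, a chain of C5, N9 and S3 with a triple bond C5-N9, a positive formal charge on N9 and a negative formal charge on S3. C5 carries a phenyl ring with fluorine on the ortho carbon. Both members also share a methyl group on the alkyne carbon C4. In either reaction two bonds form, C5-C1 and S3-C4, so the two ends of the nitrile sulfide, C5 and S3, join the two alkyne carbons, C1 and C4. No bond breaks: C5-N9 and C1-C4, each triple in the reactants, persist as bonds of the new ring.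

The one group that is changed sits on C1, an atom that gains a bond. In the hydroxymethyl member the partner is a propargylic alcohol, and a methylene carbon stands between C1 and the hydroxyl oxygen. In the methoxy member the partner is an ynol ether, with the oxygen bonded directly to C1 and a methyl carbon on that oxygen.

Each product is a neutral isothiazole, a five-membered ring with sulfur and nitrogen adjacent. Its ring runs S3, N9, C5, C1, C4 and back to S3, with the fluorophenyl ring on C5, the changed group on C1 and the methyl group on C4.

Which barrier is the lower is said only for gaps over 1.0 kcal/mol; a barrier means, for both members, the height above the separated molecules; the numbers compared are barriers at B3LYP-D3(BJ)/def2-SVP in the gas phase; both kinds of energy are computed on one set of geometries, optimised at B3LYP-D3(BJ)/def2-SVP, with the harmonic frequencies from there; 298.15 K and 1 atm, ideal gas, are the conditions of the free energies; at the saddle point the two molecules move as one: of two molecules' translation and rotation only one molecule's is left, and the free energy counts that loss where the electronic energy does not. The hydroxymethyl member's barrier stands at 8.2 kcal/mol and the methoxy member's at 9.6 kcal/mol in electronic energy; the hydroxymethyl member's is the lower by 1.4 kcal/mol. The hydroxymethyl member comes to a barrier of 22.9 kcal/mol in free energy, the methoxy member to one of 22.8 kcal/mol, a gap of 0.1 kcal/mol: too close to call. The hydroxymethyl member's barrier moves by +14.7 kcal/mol from electronic energy to free energy, the methoxy member's by +13.2 kcal/mol; with its sign, as the methoxy member's barrier less the hydroxymethyl member's, the gap reads +1.4 kcal/mol and then -0.1 kcal/mol: a move of 1.5 kcal/mol. Among 343 counted pairs that 273 reactions of the class form, the median size of a barrier's move is 11.8 kcal/mol, that of a gap's move 0.4 kcal/mol; 1.0 kcal/mol or less is the move of eight gaps in ten; of the 116 pairs whose gap is called in electronic energy, the order in free energy is the same in 84, the reverse in none and too close to call in 32; the count takes in this pair too. If a further pair of this class is in question, the gap in free energy is usually found within 1.0 kcal/mol of the gap in electronic energy; a single barrier is another matter: its median move, 11.8 kcal/mol, is at least twice the gap's, 0.4 kcal/mol; these numbers are on the change of the kind of energy alone, not on how true the harmonic treatment is. The gap of this pair moves by 1.5 kcal/mol, which lies beyond the 1.0 kcal/mol that covers eight cases of ten; the pair's order, called in electronic energy, comes too close to call in free energy.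

How often such an estimate holds was counted on some computed cases of the class; for further cases it may hold less often.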